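Read from its structures, the reaction `C/[CH:4]=[C:7](\C)[NH:3][CH:2]=O>>[H]/[N:3]=[C:7](/C)[CH:4](C)[CH:2]=O` has a formyl group on N3 and a methyl group on each of the two alkene carbons, C4 and C7. A carbon-carbon bond forms, a carbon-nitrogen bond breaks, a carbon-nitrogen single bond becomes a double bond and a carbon-carbon double bond becomes a single bond: this step and the other members of its class, steps that start from one molecule, taken from two public data sets and computed anew, share this pattern of bonds. The class takes in which changing bonds share an atom and leaves out all else in a structure; in size the members go up to 10 non-hydrogen atoms. The reactant is a formamide whose nitrogen, N3, carries one hydrogen and is bonded to C7, one end of a carbon-carbon double bond. C7 also bears its methyl group, and C4, the other end of that double bond, bears its methyl group and one hydrogen. C2 is the formyl carbon, with its doubly bonded oxygen and its one hydrogen. C2 and C4 are unbonded in the reactant, with N3 and C7 lying between them along the chain. In the step, the bond C2-C4 forms and the bond N3-C2 breaks, and the formyl group ends up on carbon. N3-C7 rises to a double bond, and C7-C4 drops to a single bond. At the saddle point, C2, N3, C7 and C4 make up a ring of four atoms. The product is an imine and an aldehyde in one molecule: N3 now bears its hydrogen and a double bond to C7, and C4 is a saturated carbon bearing the formyl group. One level throughout, B3LYP-D3(BJ)/def2-SVP, geometries and harmonic frequencies included; 298.15 K, an ideal gas at 1 atm; in this class one molecule passes through the saddle point; each barrier is taken from the minimum at the reactant end of the path. The Gibbs free energy of activation is the electronic barrier plus the changes in zero-point energy and thermal enthalpy, plus the entropy term, which is minus the temperature times the change in entropy. For this step the calculation gives 69.6 kcal/mol in electronic energy and 68.4 kcal/mol in free energy: its correction is -1.2 kcal/mol. The class is counted over 194 steps: their median correction is -1.7 kcal/mol, and four in five of them fall between -3.4 kcal/mol and -0.6 kcal/mol; the step told here lies inside that range. To estimate a further step of this class, take 1.7 kcal/mol off its electronic barrier and expect to be within 1.7 kcal/mol, as for at least four in five counted steps. Here: 69.6 kcal/mol less 1.7 kcal/mol leaves 67.9 kcal/mol, against 68.4 kcal/mol computed: 0.5 kcal/mol apart, inside the margin.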